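Three bonds change in `Cl[Si:2]Cl.Fc1cc(F)cc([SiH3:6])c1>>Fc1cc(F)cc([SiH2:6][SiH:2](Cl)Cl)c1`: Si2-Si6 forms, Si2-H6 forms, and Si6-H6 breaks. The step drawn here, read from left to right, is an insertion of a silylene into the Si-H bond of a hydrosilane.

Si2 starts with two chlorine atoms as its only neighbours and ends with four neighbours: both chlorines, Si6 and the former H6. Si6 stands on a ring bearing two fluorine atoms and keeps that ring through the step. H6 passes from Si6 to Si2 in the same step. How high is the saddle point between these two ends? Which kind of energy does that height belong to, and from which zero is it counted?

Unless something else is named, barriers are counted from the separated molecules and given in electronic energy, in the gas phase, at ωB97M-V/def2-TZVP//B3LYP-D3(BJ)/def2-SVP. For this saddle point the calculation gives a barrier that comes to 16.0 kcal/mol in electronic energy above the separated molecules at ωB97M-V/def2-TZVP//B3LYP-D3(BJ)/def2-SVP in the gas phase.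

What happens to this figure once vibrations enter? With zero-point energy the step has a barrier that comes to 16.4 kcal/mol in electronic energy with zero-point energy above the separated molecules at ωB97M-V/def2-TZVP//B3LYP-D3(BJ)/def2-SVP in the gas phase. Enthalpy gives it a barrier that comes to 15.9 kcal/mol in enthalpy above the separated molecules at ωB97M-V/def2-TZVP//B3LYP-D3(BJ)/def2-SVP in the gas phase.

And free energy? The harmonic treatment gives a barrier that comes to 28.4 kcal/mol in free energy (harmonic, 1 atm) above the separated molecules at ωB97M-V/def2-TZVP//B3LYP-D3(BJ)/def2-SVP in the gas phase. A separate treatment of the low modes yields a barrier that comes to 29.6 kcal/mol in free energy (low modes after Grimme, 1 atm) above the separated molecules at ωB97M-V/def2-TZVP//B3LYP-D3(BJ)/def2-SVP in the gas phase. Both of these take a gas pressure as their reference. The standard state of a free energy for a dissolved species is the reference concentration at which that species is counted, the same for every species in the balance. With that reference, the harmonic treatment gives a barrier that comes to 26.5 kcal/mol in free energy (harmonic, 1 M) above the separated molecules at ωB97M-V/def2-TZVP//B3LYP-D3(BJ)/def2-SVP in the gas phase, and the low-mode treatment gives a barrier that comes to 27.7 kcal/mol in free energy (low modes after Grimme, 1 M) above the separated molecules at ωB97M-V/def2-TZVP//B3LYP-D3(BJ)/def2-SVP in the gas phase.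

From where does the count begin? The separated molecules are one zero; the complex of the two partners, the minimum at the reactant end of the path, is a second. Electronic energy from this second zero gives the step a barrier that comes to 20.6 kcal/mol in electronic energy above the complex of the two partners at ωB97M-V/def2-TZVP//B3LYP-D3(BJ)/def2-SVP in the gas phase. In free energy the same zero gives a barrier that comes to 20.8 kcal/mol in free energy (harmonic, 1 M) above the complex of the two partners at ωB97M-V/def2-TZVP//B3LYP-D3(BJ)/def2-SVP in the gas phase. Counted from the complex of the two partners the barrier in electronic energy at B3LYP-D3(BJ)/def2-SVP in the gas phase is 8.8 kcal/mol higher than counted from the separated molecules. Keep basis-set superposition in mind: with a double-zeta basis, partners that sit close use each other's basis functions, so the complex and the saddle point both come out a few kcal/mol too low relative to the separated molecules.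

Where does the step lead? The step has a -27.6 kcal/mol reaction energy in electronic energy between the minima at the two ends of the path at ωB97M-V/def2-TZVP//B3LYP-D3(BJ)/def2-SVP in the gas phase. The path shows a -25.7 kcal/mol reaction energy in electronic energy between the minima at the two ends of the path at B3LYP-D3(BJ)/def2-SVP in the gas phase.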